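Let us put the step on the board: `C/[N:3]=[C:7](\C)[CH-:9][N+:5]#[C:4]c1cccc([N+](=O)[O-])c1>>C[n:3]1[c:7](C)[cH:9][n:5][c:4]1-c1cccc([N+](=O)[O-])c1`. We start with the groups. N3 carries a methyl group and is double-bonded to C7, and C7 carries a second methyl group. C9 carries one hydrogen and a formal negative charge. Its neighbour N5 has a formal positive charge and a triple bond to C4, and C4 bears an aryl ring with a nitro group in the meta position. N3 and C4 stand at the two ends of this chain of five atoms, and C4-N3 forms, so a five-membered ring closes. As drawn, from left to right, this step is a ring closure of a C-imidoyl nitrile ylide to an imidazole.

Now for the calculation. The saddle point and the minima on both sides are optimised at B3LYP-D3(BJ)/def2-SVP, and every other level we look at today is a single point on those geometries. So we have some questions on the board. How high is the barrier to closing this ring at the level of the geometries? What does the reaction energy come to there? And what does each of the other levels give for this one saddle point? We need a convention before we write any energy down. Unless something else is named, an energy here is an electronic energy at B3LYP-D3(BJ)/def2-SVP in the gas phase, and a barrier is counted from the reactant at its lowest located minimum.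

At the level of the geometries, the calculation finds a 1.4 kcal/mol barrier in electronic energy above the reactant at its lowest located minimum at B3LYP-D3(BJ)/def2-SVP in the gas phase. The two ends of the step are separated by a reaction energy in electronic energy between the separate, relaxed molecules of the two sides at B3LYP-D3(BJ)/def2-SVP in the gas phase that comes to -62.1 kcal/mol.

We turn next to the single points. The first yields a 1.9 kcal/mol barrier in electronic energy above the reactant at its lowest located minimum at M06-2X/6-311+G(d,p)//B3LYP-D3(BJ)/def2-SVP in the gas phase. For the ends of the step we write down a reaction energy in electronic energy between the separate, relaxed molecules of the two sides at M06-2X/6-311+G(d,p)//B3LYP-D3(BJ)/def2-SVP in the gas phase that comes to -67.4 kcal/mol. In electronic energy in the gas phase, the change from B3LYP-D3(BJ)/def2-SVP to M06-2X/6-311+G(d,p)//B3LYP-D3(BJ)/def2-SVP moves the barrier, counted from the reactant at its lowest located minimum, by 0.5 kcal/mol, which counts as about the same.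

Then we change the functional. On the same structures we now have a 2.7 kcal/mol barrier in electronic energy above the reactant at its lowest located minimum at ωB97X-D/6-311+G(d,p)//B3LYP-D3(BJ)/def2-SVP in the gas phase. The ends of the step come with a reaction energy in electronic energy between the separate, relaxed molecules of the two sides at ωB97X-D/6-311+G(d,p)//B3LYP-D3(BJ)/def2-SVP in the gas phase that comes to -67.6 kcal/mol. In electronic energy in the gas phase, the change from B3LYP-D3(BJ)/def2-SVP to ωB97X-D/6-311+G(d,p)//B3LYP-D3(BJ)/def2-SVP raises the barrier, counted from the reactant at its lowest located minimum, by 1.3 kcal/mol.

The remaining single point changes the basis set. Here the saddle point stands at a 2.5 kcal/mol barrier in electronic energy above the reactant at its lowest located minimum at ωB97X-D/def2-TZVP//B3LYP-D3(BJ)/def2-SVP in the gas phase. We add to the board a reaction energy in electronic energy between the separate, relaxed molecules of the two sides at ωB97X-D/def2-TZVP//B3LYP-D3(BJ)/def2-SVP in the gas phase that comes to -67.2 kcal/mol. In electronic energy in the gas phase, the change from B3LYP-D3(BJ)/def2-SVP to ωB97X-D/def2-TZVP//B3LYP-D3(BJ)/def2-SVP raises the barrier, counted from the reactant at its lowest located minimum, by 1.1 kcal/mol.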